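The reactant side as drawn holds two molecules, and the whole change is `O=[C:2]=[CH2:8].CCO[CH:5]=[CH2:1]>>CCO[C@@H:5]1[C:2](=O)[CH2:8][CH2:1]1`. One is a ketene, a carbonyl carbon doubly bonded to oxygen and to a methylene group. The other is a vinyl ether, an ethoxy group on a carbon-carbon double bond. As for their names, partner A is `[CH2:8]=[C:2]=O`, which bears C2 and C8, and partner B is `[CH2:1]=[CH:5]OCC`, which bears C1 and C5. C8-C1 forms and C2-C5 forms, which closes a four-membered ring.

Where the path begins, the two partners lie side by side in one complex.

Bond by bond, the Wiberg order (IAO basis, at B3LYP-D3(BJ)/def2-SVP) at the reactant end of the path, then at the transition state, then at the product end: C8-C1 0.00, 0.38, 1.00; C2-C5 0.00, 0.61, 0.92; C8-C2 1.76, 1.37, 0.95; C5-C1 1.84, 1.19, 0.95.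

C2-C5 joins the carbonyl carbon of the ketene to the vinyl carbon that bears the ethoxy group, and C8-C1 joins the two methylene ends. In the computed bond orders, among the bonds that form or break the one furthest along at the transition state is C2-C5, which forms, at 66% of its change in bond order; the one least far along is C8-C1, which forms, at 37%.

Atom by atom, the IAO charge, at B3LYP-D3(BJ)/def2-SVP, in e at the reactant end of the path, the transition state, the product end: C8 -0.53, -0.38, -0.32; C2 0.44, 0.32, 0.36; C5 0.07, 0.05, 0.04; C1 -0.41, -0.21, -0.27.

C2 is the central carbon of the ketene, placed between the oxygen and the methylene carbon C8. The calculation finds that on the way to the transition state C2 has become more negative by 0.12 e: the largest such shift among the labelled atoms.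

C1 is the terminal methylene carbon of the vinyl group, next to the carbon that carries the ether oxygen. By the same charges, among the labelled atoms C1 has become more positive by 0.20 e on the way to the transition state, more than any other.

For the vinyl ether with its ethoxy group counted whole, partner B as a whole bears a net charge of +0.21 e at the transition state: it has given up that much negative charge to the other partner.

The Wiberg orders of an atom's own changing bonds, summed at the reactant end of the path, then at the transition state, then at the product end: C2 (C2-C5 and C8-C2): 1.76, 1.98, 1.87, with its highest value at the transition state; C1 (C8-C1 and C5-C1): 1.84, 1.57, 1.95, with its lowest value at the transition state.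

For the closure of the cyclobutanone ring through C8-C1 and C2-C5 the computed path has a barrier of 37.8 kcal/mol in electronic energy above the separated molecules at ωB97M-V/def2-TZVP//B3LYP-D3(BJ)/def2-SVP in the gas phase.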